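In `C[C:9]#[N+:1][CH2-:3].C[C:8](C)=[CH:6]C1CC1>>C[C:9]1=[N:1][CH2:3][C@@H:6](C2CC2)[C:8]1(C)C`, C9-C8 and C3-C6 have to be made and C8-C6 has to drop to a single bond: what barrier does the calculation give this step?

The step drawn here, read from left to right, is a 1,3-dipolar cycloaddition of a nitrile ylide to an alkene.

The first reactant is a chain of three atoms. C9 carries a methyl group and is triply bonded to N1, which bears the formal positive charge. N1 is singly bonded to C3, a methylene end with the formal negative charge. The second reactant is an alkene. Its C8 carries two methyl groups, and its C6 carries one hydrogen and a cyclopropyl ring. The two ends of the chain, C9 and C3, are the atoms that take up the alkene carbons, with C9 going to the dimethyl carbon C8 and C3 to the cyclopropyl-bearing C6.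

New in the product is a five-membered ring of C9, N1, C3, C6 and C8, in which both formal charges are gone. In that ring, C9 bears its methyl group and a double bond to N1, and C3 is a ring methylene. C8 bears two methyl groups, and C6 is a stereocentre with one hydrogen and the cyclopropyl ring.

Geometries from B3LYP-D3(BJ)/def2-SVP; on them electronic energies in the gas phase, barriers from the separated molecules. This step's barrier is 7.3 kcal/mol at B3LYP-D3(BJ)/def2-SVP and 9.5 kcal/mol at B3LYP-D3(BJ)/def2-TZVP: it moves by +2.2 kcal/mol. Its class, 250 steps computed alike, has a median of +1.9 kcal/mol for that change, with eight of ten from +1.4 kcal/mol to +2.6 kcal/mol: this step lies inside that span. What to allow for on a next step of this class computed alike: 0.7 kcal/mol around the barrier at B3LYP-D3(BJ)/def2-SVP with the class's median added, as in eight of ten or more of these steps. Left as it stands, this step's 7.3 kcal/mol at B3LYP-D3(BJ)/def2-SVP lies 2.2 kcal/mol from its barrier at B3LYP-D3(BJ)/def2-TZVP; the sum with the median, 9.2 kcal/mol, is 0.3 kcal/mol off, within the allowance. None of the 250 steps counted is this step.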